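Which bonds have to be made and broken, label by label, in `[H]/N=[CH:6]\[CH2:4][CH2:7][NH:2]N>>[CH2:4]=[CH2:7].[H]/N=[CH:6]\[NH:2]N`? What changes in this step is this: a carbon-nitrogen bond forms, a carbon-carbon bond breaks, a carbon-nitrogen bond breaks and a carbon-carbon single bond becomes a double bond; the class of this step holds steps that start from one molecule, taken from two public data sets and computed anew, that share one pattern of such changes with it. Of a structure only the changing bonds, and which of them have an atom in common, decide on membership; 10 non-hydrogen atoms is the largest member's size.

N2-C6 is the bond to make, and C4-C6 and C7-N2 are the bonds to break, while C7-C4 rises to a double bond. The single reactant is the open chain `[H]/N=[CH:6]\[CH2:4][CH2:7][NH:2]N`. At one end of it, C6 is an imine carbon: it carries one hydrogen, C4, and a double bond to an unlabelled nitrogen that bears one hydrogen of its own. C4 and C7 are methylene carbons joined to each other. C7 holds N2, and N2 carries one hydrogen and an unlabelled amino nitrogen, so the chain ends in a nitrogen-nitrogen single bond. At the saddle point the reacting atoms C6, C4, C7 and N2 form a ring of four atoms. Two molecules come out of the step. One is ethene, `[CH2:4]=[CH2:7]`, built from C4 and C7, each now a methylene end of the new double bond. The other is `[H]/N=[CH:6]\[NH:2]N`, which holds the new N2-C6 bond: C6 now bears N2 where it bore C4, and N2 now bears C6 where it bore C7.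

Gas phase, electronic energies, barriers from the minimum at the reactant end of the path; the geometries come from B3LYP-D3(BJ)/def2-SVP. This step's barrier reads 71.9 kcal/mol at B3LYP/def2-SVP and 70.5 kcal/mol at B3LYP-D3(BJ)/def2-SVP, a move by -1.4 kcal/mol. The class's own record, 419 steps computed alike: a median move of -0.5 kcal/mol, eight of ten from -1.5 kcal/mol to +0.1 kcal/mol: this step lies inside that span. In the median the class hardly moves, by -0.5 kcal/mol: what matters is the allowance; what carries over to a next step computed alike is the barrier at B3LYP/def2-SVP plus the class's median, with an allowance of 1.0 kcal/mol, as an estimate of the barrier at B3LYP-D3(BJ)/def2-SVP: the sum lay that near in eight of ten or more of the steps counted. Two distances for this step: 1.4 kcal/mol between its barriers at B3LYP/def2-SVP and at B3LYP-D3(BJ)/def2-SVP as they stand, 0.9 kcal/mol once the median is added (71.4 kcal/mol): the latter is within the allowance. This step is itself among the 419 steps counted.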